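`C[S:9]C(F)(F)F.COc1ccc([C:2](=[O:1])[O:4][OH:6])cc1`

What happens to the bonds when this sulfide meets this peracid, and what barrier does the step have?

Start with the reacting atoms and what sits on them. The sulfur S9 carries two groups, a methyl group and a trifluoromethyl group. In the other molecule, C2 stands on a benzene ring and bears two oxygens: O1 by a double bond and O4 by a single bond. O4 is joined to O6, and O6 carries H6. The ring also holds a methoxy group, para to the ring carbon that bears C2. Here is the whole reaction as drawn: `C[S:9]C(F)(F)F.COc1ccc([C:2](=[O:1])[O:4][OH:6])cc1>>C[S@:9](C(F)(F)F)=[O:6].COc1ccc([C:2]([OH:1])=[O:4])cc1`.

As drawn, from left to right, this step is an oxidation of a sulfide or thiophene at sulfur by a peracid.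

Now follow the labels. O6 is the atom handed over: S9-O6 forms, and that same oxygen gives up both of its old bonds, as O6-O4 breaks and O6-H6 breaks. H6 stays on the acid partner: H6-O1 forms in the same step, on the oxygen that began as the doubly bonded one. That makes two bonds formed and two broken. Two further bonds change order around the carbon: O4-C2 rises to a double bond, and C2-O1 drops to a single bond. Every species is drawn neutral, and the methoxy group and the benzene ring keep all their bonds.

What is new on the sulfur side is a sulfur-oxygen double bond: S9 now bears O6 beside its methyl and trifluoromethyl groups, and it is drawn as a stereocentre with a defined configuration. On the other side the peroxide link is gone, and C2 heads a carboxylic acid group on the same ring.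

Both barriers are electronic energies in the gas phase, counted from the separated molecules, on geometries from B3LYP-D3(BJ)/def2-SVP. 16.7 kcal/mol at B3LYP/def2-SVP, 13.2 kcal/mol at B3LYP-D3(BJ)/def2-SVP: this step's barrier moves by -3.5 kcal/mol between the two. For that change the class's median is -3.8 kcal/mol over 68 steps computed alike; eight of ten lie between -5.6 kcal/mol and -3.2 kcal/mol; this step lies inside that span. The barrier at B3LYP/def2-SVP with the class's median added came within 1.8 kcal/mol of the barrier at B3LYP-D3(BJ)/def2-SVP in eight of ten or more of these steps: allow for as much on a next step of the class. This step's own sum, 12.9 kcal/mol, misses its barrier at B3LYP-D3(BJ)/def2-SVP by 0.3 kcal/mol: within the allowance; with nothing added the two barriers lie 3.5 kcal/mol apart; this step is itself among the 68 steps counted.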